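`C/[N:6]=[CH:1]/[O:3][C:4](=O)C(F)(F)F`

In the reactant, C1 carries one hydrogen and stands between two heteroatoms: a double bond joins it to N6, which bears a methyl group, and a single bond joins it to O3. O3 is bonded in turn to C4, the carbonyl carbon of a trifluoroacetyl group, and the trifluoromethyl group stands directly on C4. The reaction as drawn is `C/[N:6]=[CH:1]/[O:3][C:4](=O)C(F)(F)F>>C[N:6]([CH:1]=[O:3])[C:4](=O)C(F)(F)F`. The step drawn here, read from left to right, is a Mumm rearrangement. In the reactant, N6 and C4 are linked through C1 and O3, along the chain N6, C1, O3, C4. The trifluoroacetyl group stands on O3 on the left of the arrow and on N6 on the right. The N6-C4 bond forms and the O3-C4 bond breaks. C1-O3 rises to a double bond, and C1-N6 drops to a single bond. The product is an imide: N6 now bears two carbonyl carbons, C4 and C1, and O3 is the oxygen of the new formyl group on C1. The two barriers are taken from the reactant at its lowest located minimum; one level serves throughout, B3LYP-D3(BJ)/def2-SVP in the gas phase, for geometries and harmonic frequencies too; in this class one molecule passes through the saddle point. No vibration is ever at rest; what all of them keep at absolute zero is the zero-point energy, and its change enters the barrier. This step's correction, -0.5 kcal/mol, is the barrier with zero-point energy, 15.4 kcal/mol, less the electronic barrier, 15.9 kcal/mol. Among 155 steps of this class the correction runs from -1.1 kcal/mol to -0.6 kcal/mol in four cases of five, with -0.8 kcal/mol as its median; the step told here lies over that range. Once 0.8 kcal/mol was taken off, the electronic barrier came within the margin, 0.3 kcal/mol, of the barrier with zero-point energy in at least four of five counted steps; estimate a further step likewise. What the median correction gives here, 15.1 kcal/mol, misses the computed 15.4 kcal/mol by 0.3 kcal/mol: inside the margin; the margin is the longer of that range's two sides from the median, so a step beyond the end nearer the median can still lie inside it.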